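Let us put the whole step on the board: `C=C/[CH:4]=[N+:7](/C)[O-:5].C/[CH:3]=[CH:9]/[N+](=O)[O-]>>C=C[C@@H:4]1[N:7](C)[O:5][C@H:9]([N+](=O)[O-])[C@H:3]1C`. On the left, C4 carries a vinyl group and is double-bonded to N7, which holds a positive formal charge and bears a methyl group and O5, the atom with the negative formal charge. In the second reactant, C3 carries a methyl group and C9 carries the nitro group, with a double bond between them. Reading across, C4-C3 and O5-C9 are the new bonds, while C4-N7 and C3-C9 each drop to a single bond. As drawn, from left to right, this step is a 1,3-dipolar cycloaddition of a nitrone to an alkene. The saddle point we are looking at is the exo one, and its reacting atoms form a ring of five atoms.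

How high is the barrier at this saddle point? And what becomes of that figure when we change the kind of energy or the level of theory?

We fix our terms: the setting, unless another is named: electronic energy, ωB97M-V/def2-TZVP//B3LYP-D3(BJ)/def2-SVP, the gas phase, with a barrier measured from the separated molecules. For this step the calculation gives a barrier of 14.7 kcal/mol in electronic energy above the separated molecules at ωB97M-V/def2-TZVP//B3LYP-D3(BJ)/def2-SVP in the gas phase. We now walk through the kinds of energy. With zero-point energy included, we write down a barrier of 16.2 kcal/mol in electronic energy with zero-point energy above the separated molecules at ωB97M-V/def2-TZVP//B3LYP-D3(BJ)/def2-SVP in the gas phase.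

The enthalpy of activation is the difference in enthalpy between the saddle point and the separated molecules: electronic energy plus zero-point and thermal energy plus the pressure-volume term. For this step, the enthalpy entry is a barrier of 15.5 kcal/mol in enthalpy above the separated molecules at ωB97M-V/def2-TZVP//B3LYP-D3(BJ)/def2-SVP in the gas phase.

Next on the board is a barrier of 29.7 kcal/mol in free energy (harmonic, 1 atm) above the separated molecules at ωB97M-V/def2-TZVP//B3LYP-D3(BJ)/def2-SVP in the gas phase. Now the treatment of low modes: we write a barrier of 30.1 kcal/mol in free energy (low modes after Grimme, 1 atm) above the separated molecules at ωB97M-V/def2-TZVP//B3LYP-D3(BJ)/def2-SVP in the gas phase. Then the standard state, where the harmonic treatment brings a barrier of 27.8 kcal/mol in free energy (harmonic, 1 M) above the separated molecules at ωB97M-V/def2-TZVP//B3LYP-D3(BJ)/def2-SVP in the gas phase. Its partner is a barrier of 28.2 kcal/mol in free energy (low modes after Grimme, 1 M) above the separated molecules at ωB97M-V/def2-TZVP//B3LYP-D3(BJ)/def2-SVP in the gas phase.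

Now we turn to the level of theory: on the geometries optimised at B3LYP-D3(BJ)/def2-SVP, the saddle point's and those of the minima on both sides, the barrier in electronic energy above the separated molecules in the gas phase comes to 10.3 kcal/mol at B3LYP-D3(BJ)/def2-SVP, 10.2 kcal/mol at B3LYP-D3(BJ)/6-31G(d), 10.3 kcal/mol at M06-2X/6-31G(d), 13.7 kcal/mol at PBE0-D3(BJ)/def2-TZVP and 14.7 kcal/mol at ωB97M-V/def2-TZVP. We take each one against the level of the geometries. Beginning with the same functional, with B3LYP-D3(BJ)/def2-SVP as the reference, B3LYP-D3(BJ)/6-31G(d)//B3LYP-D3(BJ)/def2-SVP moves the barrier, counted from the separated molecules, by no more than 0.1 kcal/mol, in electronic energy in the gas phase: the two values count as about the same. Next, from B3LYP-D3(BJ)/def2-SVP to M06-2X/6-31G(d)//B3LYP-D3(BJ)/def2-SVP the barrier, counted from the separated molecules, moves by 0.0 kcal/mol: the two values count as about the same; both barriers are in electronic energy in the gas phase. Then, with B3LYP-D3(BJ)/def2-SVP as the reference, PBE0-D3(BJ)/def2-TZVP//B3LYP-D3(BJ)/def2-SVP gives a barrier, counted from the separated molecules, that is 3.4 kcal/mol higher, in electronic energy in the gas phase.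

Where does the step lead?

The step shows a reaction energy that comes to -27.7 kcal/mol in electronic energy between the minima at the two ends of the path at ωB97M-V/def2-TZVP//B3LYP-D3(BJ)/def2-SVP in the gas phase.

The calculation also reports a reaction energy that comes to -18.1 kcal/mol in electronic energy between the minima at the two ends of the path at B3LYP-D3(BJ)/def2-SVP in the gas phase.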